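In `C[N:2]1C[C@H:6]1[C:1]#N>>C[N+:2]1([C:1]#N)C[CH-:6]1` the bond to be made is N2-C1 and the bond to be broken is C6-C1. In this step, as in every member of its class, a carbon-nitrogen bond forms and a carbon-carbon bond breaks; the members are steps that start from one molecule, all from two public data sets and recomputed here. The class takes in which changing bonds share an atom and leaves out all else in a structure; in size the members go up to 10 non-hydrogen atoms. The starting molecule is an aziridine, a three-membered ring of N2, C6 and one methylene carbon. N2 is the ring nitrogen, and it carries a methyl group. C6 is the ring carbon that carries one hydrogen and the cyano group, and it is drawn with a set configuration. C1 is the carbon of that cyano group, bonded to C6 on one side and triple-bonded to the cyano nitrogen on the other. N2 and C6 are direct neighbours in the ring, so the cyano group has one atom to cross. At the saddle point the reacting atoms N2, C6 and C1 form a ring of three atoms. In the product the cyano group stands on N2 through the new N2-C1 bond. N2 now has four bonds, to the methyl group, the two ring carbons and C1, and it bears a formal plus charge. C6 now bears a formal minus charge beside its hydrogen. Counted from the minimum at the reactant end of the path: electronic energies, gas phase, geometries from B3LYP-D3(BJ)/def2-SVP throughout. From B3LYP-D3(BJ)/def2-SVP to ωB97M-V/def2-TZVP this step's barrier goes from 81.1 kcal/mol to 81.9 kcal/mol: by +0.8 kcal/mol. In its class, 297 steps computed alike, the same change comes to -1.9 kcal/mol in the median and to between -5.2 kcal/mol and +5.7 kcal/mol in eight of ten: this step lies inside that span. A median move of -1.9 kcal/mol is less than the scatter around it: the allowance counts for more than the median; the barrier at ωB97M-V/def2-TZVP of a next step computed alike is estimated by its barrier at B3LYP-D3(BJ)/def2-SVP with the class's median added, give or take 7.6 kcal/mol: of the steps counted, eight of ten or more bear that out. Left as it stands, this step's 81.1 kcal/mol at B3LYP-D3(BJ)/def2-SVP lies 0.8 kcal/mol from its barrier at ωB97M-V/def2-TZVP; once the median is added the distance is 2.7 kcal/mol (the sum: 79.2 kcal/mol): within the allowance; on this step the median added makes the miss larger, not smaller. The 297 steps counted include this step.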